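A: The forecaster could see the structures, the bonds that change, the level and the medium. It could see no number of the calculation. The reaction as drawn is `C[C@@]1(/C(CN(C1)c1nc2n(C3CC3)cc(C(O)=O)c(=O)c2cc1F)=N\OCC)C[N:5](CCC[CH2:1][Br:7])C1CC1>>c1(c(nc2c(c(c(C(=O)O)cn2C2CC2)=O)c1)N1C[C@](C)(/C(C1)=N\OCC)C[N+:5]1(CCC[CH2:1]1)C1CC1)F.[Br-:7]`.

B: What can be read off the drawing?

A: The drawing shows a cyclisation in which an amine expels bromide from its own chain. N5 carries a cyclopropyl group, a methylene and the four-carbon chain that ends at C1, and Br7 sits on C1. N5-C1 forms and C1-Br7 breaks. The drawn product holds a five-membered ring around a positively charged nitrogen, and bromide stands apart.

B: How did the forecaster reason toward a barrier?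

A: The forecaster reasoned that a neutral molecule would become a cation and an anion. It argued that in the gas phase only the attraction within the ion pair and the polarisability of the molecule would stabilise the developing charges. The forecaster expected help from a good leaving group, an unhindered methylene and a favourable ring size. The forecaster judged that the tether would cost little free energy.

B: And what would work against that?

A: The cyclopropyl group should make the lone pair of N5 less nucleophilic. The neopentyl-like methylene should also shield N5. The short tether should keep N5, C1 and Br7 from a linear arrangement.

B: What about the two bonds at the saddle point?

A: The forecaster reasoned that charge separation would be costly, so C1-Br7 should be strongly stretched there. N5-C1 should be fairly advanced, though clearly longer than in the product.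

B: Now the calculation.

A: The energies and structures were obtained with a neural network potential named OrbMol v2. Barriers start from the minimum at the start of the path, as gas-phase free energy (Grimme's treatment of low modes, at 298 K and 1 atm).

B: How large is the barrier?

A: The computation finds a 32.5 kcal/mol barrier. The blind guess of 23.0 kcal/mol for the barrier was 9.5 kcal/mol too low. The path started from a single initial conformer.

B: And the balance of the whole step?

A: This step carries a 6.5 kcal/mol reaction energy, between the minima at either end, where the products remain together as an ion pair.

B: Take the breaking bond, C1-Br7.

A: The optimised structures give C1-Br7 at 1.95 Å at the reactant end and C1-Br7 measuring 2.58 Å at the saddle point. The forecast of 2.60 Å for C1-Br7 ended up 0.02 Å too long.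

B: What do the bond orders add?

A: Bond orders are of Wiberg's kind, by GFN2-xTB. The saddle point has a bond order of 0.50 for C1-Br7 at the saddle.

B: And the forming bond, N5-C1?

A: The product side has N5-C1 measuring 1.53 Å at the path's end. The saddle point shows a bond order of 0.38 for N5-C1 in the transition structure, with N5-C1 at 1.99 Å in the transition state. The forecast of 2.05 Å for N5-C1 came out 0.06 Å too long. The potential was trained to match ωB97M-V in def2-TZVPD. The uphill reaction energy belongs to the gas phase. A polar solvent stabilises the ammonium and bromide ions, and there such a ring closure runs downhill.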